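Student: When somebody quotes "the barrier" for this cycloaddition, which number is meant?

Tutor: Look at the structures before any number. In `C=C/C=C/[c:7]1o[cH:4][cH:2][cH:5]1` the five-membered ring holds one oxygen, and that oxygen is joined to both C7 and C4. C7 carries the butadienyl chain, while C4 carries only a hydrogen. The partner `[CH2:6]=[CH2:3]` is ethylene, with nothing but hydrogens on C6 and C3. In the product `C=C/C=C/[C@@:7]12O[C@@H:4]([CH:2]=[CH:5]1)[CH2:3][CH2:6]2` C7-C6 forms and C4-C3 forms, C5-C2 rises to a double bond, and C6-C3 drops to a single bond. The oxygen ends up as a bridge of one atom between C7 and C4.

From these structures the forecaster reasoned that the ring would give up its cyclic stabilisation in the addition, so that it should be a sluggish four-carbon partner. It reasoned that the gain of the new single bonds would be partly cancelled by that cost. The forecaster thought that the chain on C7 would lose its conjugation with the ring, which should push the climb up a little and trim the driving force a little. Ethylene was expected to bring no electronic help.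

Now the convention: energies are given in electronic energy at ωB97M-V/def2-TZVP//B3LYP-D3(BJ)/def2-SVP in the gas phase, unless something else is named, and a barrier is counted from the separated molecules. For the saddle point the calculation finds a barrier in electronic energy above the separated molecules at ωB97M-V/def2-TZVP//B3LYP-D3(BJ)/def2-SVP in the gas phase that comes to 24.1 kcal/mol. On the height of the climb, the blind forecast of 27.0 kcal/mol for the barrier in electronic energy above the separated molecules at ωB97M-V/def2-TZVP//B3LYP-D3(BJ)/def2-SVP in the gas phase was 2.9 kcal/mol too high. Across the whole step the two sides are separated by a reaction energy in electronic energy between the separate, relaxed molecules of the two sides at ωB97M-V/def2-TZVP//B3LYP-D3(BJ)/def2-SVP in the gas phase that comes to -11.3 kcal/mol. The blind forecast of -12.0 kcal/mol for the reaction energy in electronic energy between the separate, relaxed molecules of the two sides at ωB97M-V/def2-TZVP//B3LYP-D3(BJ)/def2-SVP in the gas phase was 0.7 kcal/mol too low, which counts as a hit.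

The same saddle point carries other numbers, one for each kind of energy. With the vibrations at rest included, going from electronic energy to electronic energy with zero-point energy at B3LYP-D3(BJ)/def2-SVP in the gas phase raises the barrier, counted from the separated molecules, by 1.7 kcal/mol. The enthalpy of activation is the difference in heat content, thermal energy included, between the transition state and the starting point of the count. For that kind, going from electronic energy to enthalpy at B3LYP-D3(BJ)/def2-SVP in the gas phase moves the barrier, counted from the separated molecules, by 0.6 kcal/mol, which counts as about the same. The free energy comes next, and here one obtains a barrier in free energy (harmonic, 1 atm) above the separated molecules at ωB97M-V/def2-TZVP//B3LYP-D3(BJ)/def2-SVP in the gas phase that comes to 37.3 kcal/mol. Treating the low modes in another way yields a barrier in free energy (low modes after Grimme, 1 atm) above the separated molecules at ωB97M-V/def2-TZVP//B3LYP-D3(BJ)/def2-SVP in the gas phase that comes to 37.4 kcal/mol. Changing the standard state as well leaves a barrier in free energy (low modes after Grimme, 1 M) above the separated molecules at ωB97M-V/def2-TZVP//B3LYP-D3(BJ)/def2-SVP in the gas phase that comes to 35.5 kcal/mol.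

The remaining choice is the starting point of the count. The two partners can form a complex, and from there the optimised structures give a barrier in electronic energy above the complex of the two partners at ωB97M-V/def2-TZVP//B3LYP-D3(BJ)/def2-SVP in the gas phase that comes to 26.6 kcal/mol. At the level of the geometry, counted from the complex of the two partners the barrier in electronic energy at B3LYP-D3(BJ)/def2-SVP in the gas phase is 3.4 kcal/mol higher than counted from the separated molecules. The depth of the complex is no sharp number here: in a double-zeta basis close partners borrow each other's basis functions, and that lowers both the complex and the transition state by a few kcal/mol against the separated molecules.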